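Let us put both partners on the board and read what sits where. The first is `CN(C)C(=O)[CH:5]=[N+:7]=[N-:8]`. Its reacting carbon C5 carries one hydrogen and the carbonyl carbon of the dimethylamide group, and it is joined to N7, which is drawn with a positive charge; N8 is the terminal nitrogen, drawn with the negative charge. The second partner is `C[C:6]([N+](=O)[O-])=[CH2:2]`. Here C2 is a plain methylene end, while C6 carries both a methyl group and the nitro group.

The product is `CN(C)C(=O)[C@@H:5]1[N:7]=[N:8][C@@:6](C)([N+](=O)[O-])[CH2:2]1`. In it C5 is bonded to C2 and N8 is bonded to C6, so a ring of five atoms is drawn: C5, N7, N8, C6 and C2. Two new bonds appear, then. C5-C2 forms, and N8-C6 forms. C2-C6 drops to a single bond, and C5-N7 drops to a single bond as well. The nitro group and the methyl group end up on the ring carbon next to N8, the amide on the ring carbon next to N7. At the saddle point the reacting atoms form a ring of five atoms, with the amide carbonyl group turned s-cis to the reacting C5-N7 double bond.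

What do we want to know? How high is the climb? Where on the path does the transition state lie? How long are the two forming bonds at a point on the way up, and how long at a point on the way to the ring? And does the bond change come in one stage or in several?

Two conventions, so that every number has its meaning: charges are IAO charges and bond orders are Wiberg bond orders in the IAO basis, and what follows is electronic energy at B3LYP-D3(BJ)/def2-SVP in the gas phase wherever nothing else is named, with each barrier counted from the complex of the two partners.

We walk from the reactant end. The thing to look at is the pair of gaps, from C5 to C2 and from N8 to C6. In the calculation, at 26% of the stretch of the path in which the bonds change the electronic energy at B3LYP-D3(BJ)/def2-SVP in the gas phase is 18.6 kcal/mol above the complex of the two partners, with C5-C2 at 2.29 Å (bond order 0.23), N8-C6 at 2.47 Å (0.12).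

Next we ask where the top is. Going on along the path, the transition state comes at 39% of the stretch of the path in which the bonds change. As for its character, judged by how far the bond changes have come, the transition state is early.

For the height of that top the computed path has a barrier in electronic energy above the complex of the two partners at B3LYP-D3(BJ)/def2-SVP in the gas phase that comes to 20.9 kcal/mol. Beside it stands a barrier in electronic energy above the complex of the two partners at ωB97M-V/def2-TZVP//B3LYP-D3(BJ)/def2-SVP in the gas phase that comes to 21.0 kcal/mol.

How is the bond change spread over the path? Here along the path the bonds change in one stage. For the carbon-carbon gap, C5-C2 is half changed at 43% of the stretch of the path in which the bonds change. For the nitrogen-carbon gap, N8-C6 is half changed at 60% of that stretch.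

Now we move past the top, toward the ring, and look at the same two distances and at the energy again: at 74% of the stretch of the path in which the bonds change the electronic energy at B3LYP-D3(BJ)/def2-SVP in the gas phase is 3.1 kcal/mol above the complex of the two partners, with C5-C2 at 1.64 Å (bond order 0.90), N8-C6 at 2.01 Å (0.60).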